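One reactant, `[H]/[N:8]=[C:4](C)/[C:5](O)=[C:2](/C)O`, carries a chain of four reacting atoms: N8, C4, C5 and C2. N8 bears one hydrogen and is drawn with a double bond to C4. C4 bears a methyl group. C5 bears a hydroxyl group and is drawn with a double bond to C2. C2 bears a hydroxyl group and a methyl group. The other reactant is `[H][H]`, and the product is `C/[C:4]([NH2:8])=[C:5](/O)[CH:2](C)O`.

Which bonds must change? C2-Ha forms and N8-Hb forms, while Ha-Hb breaks. In the drawn structures C4-N8 drops to a single bond, C5-C4 rises to a double bond, and C2-C5 drops to a single bond. The four chain atoms and the two hydrogens make up a ring of six reacting atoms at the transition state.

What would one expect from the structures alone? The forecaster reasoned that the two ends of the chain are unlike, with a lone pair on the nitrogen end. It reasoned that the hydrogen molecule would split unevenly, Hb going to nitrogen like a proton and Ha going to carbon like a hydride. The forecaster thought nitrogen the better taker of a proton, so N8-Hb was expected to change before Ha-Hb. The forecaster argued that the carbon end would accept its hydrogen only once nitrogen had taken its own, so the path should hide two stages behind one transition state. The forecaster judged that splitting hydrogen with no metal would be costly, and it expected the unlike chain ends with the hydroxyl group to ease the cost somewhat. The transition state was expected to lie midway.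

To follow the path, two conventions are needed. For the energies, the level is B3LYP-D3(BJ)/def2-SVP in the gas phase and the energies are given in electronic energy, unless something else is named; a barrier is counted from the complex of the two partners. For the bonds, charges are IAO charges and bond orders are Wiberg bond orders in the IAO basis.

Where do the two hydrogens stand near the reactant end of the stretch? In the calculation, 27% into the stretch of the path in which the bonds change, the electronic energy at B3LYP-D3(BJ)/def2-SVP in the gas phase stands at 39.4 kcal/mol above the complex of the two partners; C2-Ha is 2.00 Å long (bond order 0.06), N8-Hb is 1.69 Å long (0.12), Ha-Hb is 0.78 Å long (0.85).

How high is the top of the path? The computed path passes over a barrier of 58.6 kcal/mol in electronic energy above the complex of the two partners at B3LYP-D3(BJ)/def2-SVP in the gas phase. A single-point energy on the same geometries yields a barrier of 62.0 kcal/mol in electronic energy above the complex of the two partners at ωB97M-V/def2-TZVP//B3LYP-D3(BJ)/def2-SVP in the gas phase. On the height, the blind forecast of 38.0 kcal/mol for the barrier in electronic energy above the complex of the two partners at B3LYP-D3(BJ)/def2-SVP in the gas phase came out 20.6 kcal/mol too low.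

Where along the stretch does that top lie? By the calculation, the transition state comes at 61% of the stretch of the path in which the bonds change. The blind forecast that the transition state would be central holds: judged by how far the bond changes have come, the transition state is central.

How do the three bonds that involve Hb and Ha stand at that top? There at the transition state, Ha-Hb and N8-Hb are about equally far along, and N8-Hb is further along than C2-Ha at the transition state. As to the sequence of the two bonds at Hb, the blind forecast that N8-Hb would change before Ha-Hb along the path stays open: the calculation does not settle it.

Does the path divide into parts? The forecast that the path would run in two stages does not hold: along the path the bonds change in one stage.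

What remains to look at is the product end, where Hb sits at N8 and Ha at C2. At that end of the stretch, 100% into the stretch of the path in which the bonds change, the electronic energy at B3LYP-D3(BJ)/def2-SVP in the gas phase stands at 35.2 kcal/mol above the complex of the two partners; C2-Ha is 1.15 Å long (bond order 0.85), N8-Hb is 1.04 Å long (0.87), Ha-Hb is 1.83 Å long (0.03).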